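Here is the step as drawn, and you read it for what surrounds the reacting atoms: `O=S(=O)(c1ccsc1C(N(c1c(C#N)cc(OC)c(OC)[c:2]1)C[CH:5]=[CH2:7])=O)Nc1onc(C)c1Cl>>Clc1c(noc1NS(=O)(=O)c1c(C(N2c3[c:2]([CH2:7][CH:5]C2)c(c(OC)cc3C#N)OC)=O)scc1)C`. What sits next to C2? C2 is the aryl carbon that carries the radical, flanked on one side by the ring carbon bearing a methoxy group and on the other by the ring carbon bearing the nitrogen. That nitrogen holds the allyl group and the carbonyl of an amide, and a cyano group sits on the next ring carbon round. What about the allyl group? C7 is its terminal methylene, and C5 is its inner carbon, tied to the nitrogen through a methylene group.

Which bonds change? C7-C2 forms, and C7-C5 turns into a single bond. In the product the radical sits on C5. The drawing shows a six-membered ring closure by an aryl radical onto an allyl group.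

So you have two questions about the transition state. How close are C7 and C2 there, and how much has C7-C5 stretched? The computed structure has C7-C2 measuring 2.33 Å at the saddle point and a C7-C5 distance of 1.35 Å in the transition state. Compare a C7-C5 distance of 1.32 Å at the start of the path with C7-C5 measuring 1.49 Å at the product end. The new bond shows C7-C2 of length 1.51 Å in the path's last minimum.

Now the energies. Note that numbers mean gas-phase electronic energy, measured from the reactant-side minimum. The source of the coordinates and energies is the neural network potential OrbMol v2. How high is the climb? The computation shows a barrier of 3.8 kcal/mol. And where does the step finish? This step shows a -39.3 kcal/mol reaction energy between the path's two minima. The path began from one starting conformer. The potential approximates ωB97M-V with def2-TZVPD.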